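`[H]/N=[C:8](/C)[CH2:2][CH2:9][N:6](C)N`

Look at the drawing before anything else. C8 is an imine carbon: it carries a methyl group and the imine nitrogen with its hydrogen, and its third neighbour is the methylene C2. C2 is joined to a second methylene, C9, and C9 is joined to N6. N6 carries a methyl group and an amino group. The step as drawn is `[H]/N=[C:8](/C)[CH2:2][CH2:9][N:6](C)N>>[CH2:2]=[CH2:9].[H]/N=[C:8](/C)[N:6](C)N`. On the right stand ethylene and a fragment in which N6 sits directly on C8, with the methyl, amino and imine groups all kept. Four bonds change: N6-C8 forms, C2-C8 breaks, C9-N6 breaks, and C9-C2 gains double-bond character. At the transition state the reacting atoms C8, C2, C9 and N6 form a ring of four atoms.

What should such a step cost? The forecaster reasoned that a four-center process would pay a penalty because the orbitals could not overlap in a favourable cyclic way. It argued that nothing in the molecule would lower that penalty. The forecaster assumed that the leaving alkene would give no help either.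

Which bond should move first? The forecaster reasoned that C8 would be electrophilic and that the lone pair on N6 would attack it across the ring. The imine pi bond should take up the electron density. The forecaster concluded that N6-C8 would develop before C2-C8 began to weaken. C9-N6 should let go after that while ethylene leaves on the downhill side. That sequence should give a path in two stages within one saddle.

How far along should the saddle be? Two strong sigma bonds would go, and one carbon-nitrogen sigma bond and an alkene pi bond would replace them. The forecaster expected the two sides to lie close in energy, so the transition state should sit near the middle of the path.

Now the calculated path, followed from the reactant end. Barriers are counted from the minimum at the reactant end of the path; unless something else is named they are given in electronic energy, in the gas phase, at B3LYP-D3(BJ)/def2-SVP. Bond orders are Wiberg bond orders in the IAO basis. The things to look at are the gap between N6 and C8 and the two bonds that must break, C2-C8 and C9-N6. 2% into the stretch of the path in which the bonds change, the electronic energy at B3LYP-D3(BJ)/def2-SVP in the gas phase stands at 17.1 kcal/mol above the minimum at the reactant end of the path; N6-C8 is 2.19 Å long (bond order 0.11), C2-C8 is 1.56 Å long (0.96), C9-N6 is 1.45 Å long (0.98).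

Then the timing of each bond: where along the stretch does each one reach the middle of its change? N6-C8 reaches half of its change at 45% of the stretch of the path in which the bonds change; C2-C8 reaches half of its change at 53% of that stretch; C9-N6 reaches half of its change at 65% of that stretch. For the sequence of these bonds, the blind forecast that N6-C8 would change before C2-C8 along the path has the numbers leaning in its favour: they put N6-C8 ahead, though not by enough on every measure for a firm call.

Where does the top of the climb come? The transition state lies at 61% of the stretch of the path in which the bonds change. The blind forecast that the transition state would be central holds: judged by how far the bond changes have come, the transition state is central. Seen over the whole profile, the forecast that the path would run in two stages does not hold: the path runs in one stage.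

How high is that top? The calculation puts the climb at a barrier of 74.2 kcal/mol in electronic energy above the minimum at the reactant end of the path at B3LYP-D3(BJ)/def2-SVP in the gas phase. Right beside it stands a barrier of 76.2 kcal/mol in electronic energy above the minimum at the reactant end of the path at ωB97M-V/def2-TZVP//B3LYP-D3(BJ)/def2-SVP in the gas phase. As for the height, the blind forecast of 55.0 kcal/mol for the barrier in electronic energy above the minimum at the reactant end of the path at B3LYP-D3(BJ)/def2-SVP in the gas phase came out 19.2 kcal/mol too low.

Now the atoms at that top: how do the three bonds stand there? 61% into the stretch of the path in which the bonds change, the electronic energy at B3LYP-D3(BJ)/def2-SVP in the gas phase stands at 74.2 kcal/mol above the minimum at the reactant end of the path; N6-C8 is 1.61 Å long (bond order 0.76), C2-C8 is 2.16 Å long (0.35), C9-N6 is 1.77 Å long (0.58). The point at 61% of that stretch is not the path's end: its energy stands 63.0 kcal/mol above the minimum at the product end of the path. In the calculation the step has an 11.2 kcal/mol reaction energy in electronic energy between the minima at the two ends of the path at B3LYP-D3(BJ)/def2-SVP in the gas phase. At this level the step runs further uphill than the forecaster expected in putting the two sides close in energy.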